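Look at `C[C:4]#[N+:8][CH2-:7].C[C:1](CC#N)=[CH2:2]>>C[C:4]1=[N:8][CH2:7][C@@:1](C)(CC#N)[CH2:2]1`: C4-C2 forms, C7-C1 forms, C4-N8 drops from a triple to a double bond and C2-C1 drops to a single bond, while nothing has to break outright. The two ends of `C[C:4]#[N+:8][CH2-:7]`, C4 and C7, each take one end of the alkene, and N8 stays between them in the new ring. The product, `CC1=NC[C@@](C)(CC#N)C1`, holds a five-membered ring.

Now swap one group. The alkene `[CH2:2]=[C:1](C)CC#N` carries a cyanomethyl group on C1, and `[CH2:2]=[C:1](C)CCC` carries a propyl group in that same place; a methyl group sits on C1 in both. These are the cyanomethyl member and the propyl member. C1 is itself a reacting atom: it takes on the new bond to C7, and the varied group sits directly on it. C2, the methylene end, carries no group and stands one atom away.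

What does the swap do to the barrier? Does it show up at C7-C1, the bond on the changed carbon, or at the other new bond, C4-C2? And how far has each bond come in each member?

For the energies that come, the level is ωB97M-V/def2-TZVP//B3LYP-D3(BJ)/def2-SVP in the gas phase, the energies are given in electronic energy and a barrier is counted from the separated molecules, unless something else is named. Going from the cyanomethyl member to the propyl member raises the barrier in electronic energy above the separated molecules at ωB97M-V/def2-TZVP//B3LYP-D3(BJ)/def2-SVP in the gas phase by 3.3 kcal/mol, from 6.4 kcal/mol to 9.7 kcal/mol.

Now the two transition states, one bond at a time. The bond to ask about now is C7-C1, on the carbon that was changed. C7-C1 at the transition state of the propyl member, 2.52 Å, is shorter than that bond at the transition state of the cyanomethyl member, 2.58 Å. Then comes C4-C2, at the methylene end. C4-C2 at the transition state of the cyanomethyl member, 2.37 Å, is shorter than that bond at the transition state of the propyl member, 2.41 Å.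

How far along is each bond, member by member? The bond orders are of Wiberg's kind, in the IAO basis, at B3LYP-D3(BJ)/def2-SVP. On that measure, at the transition state of the cyanomethyl member, C4-C2 and C7-C1 are about equally far along, and C4-C2 and C7-C1 are about equally far along at the transition state of the propyl member. The transition state is early in both members. Side by side, the two members are about the same in the mean share of their change in bond order that the two forming bonds have made and the synchronicity, all at the transition state.

Where does the step end? The reaction energy in electronic energy between the separate, relaxed molecules of the two sides at ωB97M-V/def2-TZVP//B3LYP-D3(BJ)/def2-SVP in the gas phase for the cyanomethyl member, -78.8 kcal/mol, is lower than that for the propyl member, -77.1 kcal/mol.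

A last look at the barrier sets the two members side by side again, and the barrier in electronic energy above the separated molecules at B3LYP-D3(BJ)/def2-SVP in the gas phase for the cyanomethyl member, 3.2 kcal/mol, is lower than that for the propyl member, 6.8 kcal/mol.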